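`C/[C:5](=[CH:8]/[C:7](C(F)(F)F)=[O:2])[O:3][C:9](=O)c1ncco1`

A trifluoromethyl group sits on C7 and a methyl group on C5 in the reaction as drawn: `C/[C:5](=[CH:8]/[C:7](C(F)(F)F)=[O:2])[O:3][C:9](=O)c1ncco1>>C[C:5](/[CH:8]=[C:7](/C(F)(F)F)[O:2][C:9](=O)c1ncco1)=[O:3]`. As drawn, from left to right, this step is a 1,5-shift of an acyl group between the two oxygens of an enol ester of a 1,3-dicarbonyl compound. The reactant is built on a chain of three carbons, C5, C8 and C7, with one hydrogen on the middle atom, C8. At one end of the chain, C7 carries its trifluoromethyl group and a ketone oxygen, O2, joined by a double bond. C8 is tied to C7 by a single bond and to C5 by a double bond. At the other end, C5 holds its methyl group and the ester oxygen, O3. Across O3 stands C9, the carbonyl carbon of the acyl group. Besides its own carbonyl oxygen, C9 bears a five-membered oxazole ring, made up of three carbons, one nitrogen and one oxygen. The ring is attached through its carbon between the nitrogen and the oxygen. The ring and the carbonyl oxygen on C9 are the same on both sides of the arrow. In this step O3-C9 breaks and O2-C9 forms. In the same step C7-C8 rises to a double bond, C5-O3 rises to a double bond, O2-C7 drops to a single bond and C8-C5 drops to a single bond. The product has a new ketone at C5, with the methyl group on its carbonyl carbon, and a new enol ester at C7, where O2 now bears the acyl group. The geometries come from B3LYP-D3(BJ)/def2-SVP; the barriers, electronic energies in the gas phase, count from the reactant at its lowest located minimum. Between B3LYP-D3(BJ)/def2-SVP and B3LYP-D3(BJ)/def2-TZVP this step's barrier moves by +0.6 kcal/mol: from 16.2 kcal/mol to 16.8 kcal/mol. The 160 steps of its class computed alike show -0.1 kcal/mol in the median for that change, eight of ten between -0.5 kcal/mol and +0.7 kcal/mol: this step lies inside that span. Between B3LYP-D3(BJ)/def2-SVP and B3LYP-D3(BJ)/def2-TZVP the class's median move is small, -0.1 kcal/mol: on a next step of this class computed alike it is the allowance that counts: 0.8 kcal/mol around the barrier at B3LYP-D3(BJ)/def2-SVP with the median added, as in eight of ten or more of these steps. This step's own sum, 16.1 kcal/mol, misses its barrier at B3LYP-D3(BJ)/def2-TZVP by 0.7 kcal/mol: within the allowance.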